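`C[S@:9]([CH2:4][CH3:3])=[N:8]C(=O)OC(F)F`

Sulfur S9 of the reactant carries a methyl group, an ethyl group bound through its methylene carbon C4, and a double bond to nitrogen N8. As drawn, S9 is a stereocentre, and the molecule has no formal charges. N8 also bears a carbonyl group, whose carbon holds a single-bonded oxygen with a difluoromethyl group on it. Next to C4 stands C3, the methyl end of the ethyl group, and H3 is one of its three hydrogens.

The reaction as drawn is `C[S@:9]([CH2:4][CH3:3])=[N:8]C(=O)OC(F)F>>[CH2:3]=[CH2:4].C[S:9][NH:8]C(=O)OC(F)F`.

As drawn, from left to right, this step is a syn elimination of a sulfilimine over five centres, the nitrogen taking the beta hydrogen, giving an alkene and a sulfenamide.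

On the nitrogen side, the N8-H3 bond forms. On the carbon side, the C3-H3 bond breaks, and the C4-S9 bond breaks as well, which takes the whole ethyl group off sulfur. The two carbons, joined by a single bond in the reactant, leave as ethene, and C3-C4 rises to a double bond. The second product is the sulfenamide `C[S:9][NH:8]C(=O)OC(F)F`. In it, S9 bears the methyl group and a single bond to N8, and N8 bears the former H3 and the carbonyl group.

Both barriers count from the reactant at its lowest located minimum, at B3LYP-D3(BJ)/def2-SVP, with geometries and harmonic frequencies of that level, as an ideal gas at 298.15 K and 1 atm; in this class one molecule passes through the saddle point. The Gibbs free energy of activation is the electronic barrier plus the changes in zero-point energy and thermal enthalpy, plus the entropy term, which is minus the temperature times the change in entropy. In free energy the barrier of this step reads 19.6 kcal/mol, in electronic energy 22.9 kcal/mol: they differ by the correction, -3.3 kcal/mol. Four in five corrections among 95 counted steps of this class fall between -4.2 kcal/mol and -3.1 kcal/mol; the median is -3.6 kcal/mol; the step told here lies inside that range. For a further step of the class: its electronic barrier less 3.6 kcal/mol, margin 0.6 kcal/mol: enough in at least four of five counted steps. Applied here the rule yields 19.3 kcal/mol, the calculation 19.6 kcal/mol; that leaves 0.3 kcal/mol, which is inside the margin. B3LYP-D3(BJ)/def2-SVP puts this step's electronic barrier too low: on the same geometries ωB97M-V/def2-TZVP gives 33.8 kcal/mol.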